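Which bonds have to be made and broken in `[CH:1]#[N+:2][O-:7].CC[C:4](C)=[CH2:9]>>CC[C@@:4]1(C)[O:7][N:2]=[CH:1][CH2:9]1`, and how high is the barrier of this step?

As drawn, from left to right, this step is a 1,3-dipolar cycloaddition of a nitrile oxide to an alkene.

The bonds to be made are C1-C9 and O7-C4. You also ask about broken bonds, and as drawn none is cut outright: the remaining changes are changes of order. C9-C4 is the double bond of the alkene, and it drops to a single bond. C1-N2 is drawn as a triple bond in the nitrile oxide and as a double bond in the product.

Now take the two molecules one at a time. The nitrile oxide `[CH:1]#[N+:2][O-:7]` is a chain of three heavy atoms. C1 bears one hydrogen beside its triple bond to N2, N2 carries a formal positive charge, and O7, bonded to N2, carries a formal negative charge. The two ends of this chain, C1 and O7, are the atoms that take up the new bonds, and N2 stands between them.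

The alkene `[CH2:9]=[C:4](C)CC` has two quite different carbons in its double bond. C9 is a methylene end with two hydrogens. C4 bears a methyl group and an ethyl group and has no hydrogen at all. The drawing fixes which end is joined to which: C1 of the nitrile oxide is bonded to the methylene carbon C9, and O7 is bonded to the substituted carbon C4. At the saddle point the reacting atoms C1, N2, O7, C4 and C9 form a ring of five atoms.

The product `CC[C@:4]1(C)[CH2:9][CH:1]=[N:2][O:7]1` is new in its five-membered ring, closed by C1-C9 and O7-C4, and N2 and O7 have lost their formal charges. C4, now bearing O7, C9, the methyl group and the ethyl group, is a stereocentre with the configuration as drawn.

B3LYP-D3(BJ)/def2-SVP for energies, geometries and harmonic frequencies alike, ideal gases at 298.15 K and 1 atm each; in this class two molecules meet at the saddle point, and barriers count from the separated molecules. The Gibbs free energy of activation is the electronic barrier plus the changes in zero-point energy and thermal enthalpy, plus the entropy term, which is minus the temperature times the change in entropy. A correction of +11.6 kcal/mol leads from 9.5 kcal/mol in electronic energy to 21.1 kcal/mol in free energy. The entropy term alone comes to +11.2 kcal/mol: at the saddle point two molecules move as one unit, and free motion has turned into vibration. Four in five of 1,460 counted reactions of the class show a correction from +11.6 kcal/mol to +14.5 kcal/mol, median +13.2 kcal/mol; here it lies at the lower end of that range. What to try on a further reaction of the class: add 13.2 kcal/mol, allow a margin of 1.6 kcal/mol; at least four cases in five stayed inside that. 9.5 kcal/mol plus 13.2 kcal/mol makes 22.7 kcal/mol; computed: 21.1 kcal/mol; the gap, 1.6 kcal/mol, lies inside the margin.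

How often such an estimate holds was counted on some computed cases of the class; for further cases it may hold less often.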